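Bonds to make in `CC(=O)[C:3]#[N+:4][S-:6].C/[CH:8]=[N:7]/C>>CC(=O)[C:3]1=[N:4][S:6][C@H:8](C)[N:7]1C`: C3-N7 and S6-C8. Nothing is drawn as breaking outright, but the multiple bonds change as well: C3-N4 is drawn triple on the left and double on the right, and N7-C8 drops to a single bond.

As drawn, from left to right, this step is a 1,3-dipolar cycloaddition of a nitrile sulfide to an imine. Partner A is `CC(=O)[C:3]#[N+:4][S-:6]`, which bears C3, N4 and S6, and partner B is `C/[CH:8]=[N:7]/C`, which bears N7 and C8. In partner A, C3 carries the acetyl group, N4 bears the formal positive charge and S6 the formal negative one. In partner B, N7 and C8 each carry a methyl group, and C8 also keeps its hydrogen. The product holds a five-membered ring.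

Open questions. At the saddle point, how long are the two new contacts, and how far has each come? Which partner hands over electrons, and what does it cost to bend each one into shape? How high is the barrier, and where does the step end?

The optimised structure has lengths of 2.04 Å for C3-N7 and 3.01 Å for S6-C8 at the transition state. For comparison, the product end has a C3-N7 distance of 1.39 Å at the product end of the path and an S6-C8 distance of 1.87 Å. Bond orders are Wiberg bond orders in the IAO basis and charges are IAO charges, at B3LYP-D3(BJ)/def2-SVP. In the saddle-point structure, the new bonds show C3-N7 with a bond order of 0.32 at the transition state and S6-C8 with a bond order of 0.14. The two old multiple bonds stand at C3-N4 with a bond order of 2.12 and N7-C8 with a bond order of 1.75. In terms of progress, C3-N7 has made 28% of its change in bond order, and S6-C8 has made 14% of its change in bond order. The pair has a synchronicity of 0.67 at the transition state. The saddle point is early.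

Now the electrons: which way do they go? Partner B has given up 0.13 e of charge at the transition state, and partner A has taken up 0.13 e of charge at the transition state. For the frontier orbitals, the gap from the HOMO of partner A to the LUMO of partner B at B3LYP-D3(BJ)/def2-SVP, 6.6 eV, is larger than the gap from the HOMO of partner B to the LUMO of partner A at B3LYP-D3(BJ)/def2-SVP, 4.0 eV.

What does the bending cost? Energies are given in free energy (harmonic, 1 atm) at PBE0-D3(BJ)/def2-TZVP//B3LYP-D3(BJ)/def2-SVP in the gas phase, unless something else is named, and a barrier is counted from the complex of the two partners. The electronic distortion energy of partner A at B3LYP-D3(BJ)/def2-SVP in the gas phase, 12.8 kcal/mol, is larger than that of partner B, 2.8 kcal/mol. Against that stands an electronic interaction energy of -18.5 kcal/mol between the two distorted partners at the transition state at B3LYP-D3(BJ)/def2-SVP in the gas phase.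

Now the barrier: the calculation gives a barrier in free energy (harmonic, 1 atm) above the complex of the two partners at PBE0-D3(BJ)/def2-TZVP//B3LYP-D3(BJ)/def2-SVP in the gas phase that comes to 9.5 kcal/mol. The step ends with a reaction energy in free energy (harmonic, 1 atm) between the minima at the two ends of the path at PBE0-D3(BJ)/def2-TZVP//B3LYP-D3(BJ)/def2-SVP in the gas phase that comes to -32.0 kcal/mol.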